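At the reactant end of the path, before any bond has started to change, the molecule is an open chain of six carbon atoms with three double bonds along it, and the step as drawn runs `Clc1ccccc1/[CH:5]=[CH:3]/[CH:8]=[CH:2]\[CH:7]=[CH2:9]>>Clc1ccccc1[C@H:5]1[CH2:9][CH:7]=[CH:2][CH:8]=[CH:3]1`. The step drawn here, read from left to right, is a 6 pi electrocyclic ring closure.

Where do the double bonds of the chain lie? They join C5 to C3, C8 to C2, and C7 to C9, and single bonds link C3 to C8 and C2 to C7. The double bond between C8 and C2 stands in the middle of the chain and is drawn with C3 and C7 on the same side. The double bond between C5 and C3 is drawn with the benzene ring and C8 on opposite sides.

What sits on the atoms that react? C5, at one end of the chain, bears one hydrogen and a benzene ring. That ring carries a chlorine on the carbon next to the one bound to C5. C9, at the other end, is a methylene end with two hydrogens and no other group. C3, C8, C2 and C7 each bear one hydrogen, and C3 is the chain atom next to the carbon with the aryl group.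

Which bond is new? C9-C5 forms, and it joins the two ends of the chain, so a ring closes. It is the one bond that forms in this step, and no bond breaks.

What becomes of the other bonds of the chain? C3-C5 drops to a single bond, C9-C7 drops to a single bond, and C2-C8 drops to a single bond. C7-C2 rises to a double bond, and C8-C3 rises to a double bond.

What stands at the other end of the path? The product is `Clc1ccccc1[C@@H:5]1[CH:3]=[CH:8][CH:2]=[CH:7][CH2:9]1`, a cyclohexadiene, with a six-membered ring of carbon atoms. Its two double bonds lie between C7 and C2 and between C8 and C3, with a single bond between C2 and C8. C9 is now a ring methylene, and C5 is a ring carbon with one hydrogen and the chlorine-bearing benzene ring, which stays as drawn in the reactant.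

How far a bond has come means the share that it has made of its change in Wiberg bond order between the path's two ends; energies are electronic, at B3LYP-D3(BJ)/def2-SVP, in the gas phase, counted from the minimum at the reactant end of the path. 17.9 kcal/mol up to the saddle point, -20.1 kcal/mol from end to end of the path. The saddle point in numbers: C9-C5 2.28 Å (bond order 0.39).

The 174 steps of its class, computed alike, have a median of 40% for how far the forming bond has come at the saddle point, and eight of ten lie between 37% and 41%; here it is 39%: this step lies inside that span. Halved at the median of their reaction energies, -22.7 kcal/mol, these steps show a median of 41% at the saddle points of the more downhill half and of 39% in the other half: 2 points apart, the more downhill half the further along, but step by step the tie is weak (a correlation of -0.45 between reaction energy and progress; short of -0.50): in this class the two halves do not part clearly; this step is of the less downhill half. Its class beside two others computed alike, in the order of their median reaction energies; each gives that median and the median of how far the bonds have come at the saddle points: a 1,3-dipolar cycloaddition of a nitrile sulfide to an alkyne, 205 steps: -75.4 kcal/mol, 18%; this step's class, 174 steps: -22.7 kcal/mol, 40%; a [1,5]-sigmatropic shift of a silyl group around a cyclopentadiene ring, 152 steps: +1.4 kcal/mol, 51%. Eight of ten or more of the steps of this step's class keep within 3 points of its median; allow for as much on a next step of the class.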